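Note to self, for the triazine case. Read the ring of `NC(=O)[c:4]1nc[cH:8][n:5][n:3]1` first. It has six atoms, three of them nitrogen. C4 carries the carboxamide group and is bonded to N3 on one side and, on the other, to the third ring nitrogen, which has no label. N3 is bonded to N5, and N5 to C8. C8 carries a hydrogen and no substituent, and its other ring neighbour is an unlabelled carbon that also carries a hydrogen. C4 and C8 stand across the ring from each other, with N3 and N5 between them on one side.

Now the alkyne, `[CH:1]#[C:7]Cc1ccccc1F`. C1 is the terminal carbon with its hydrogen. C7 is the inner carbon and carries a methylene group, and that methylene links to a benzene ring with fluorine on the carbon next to the point of attachment.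

The step as drawn: `NC(=O)[c:4]1nc[cH:8][n:5][n:3]1.Fc1ccccc1C[C:7]#[CH:1]>>NC(=O)[c:4]1nc[cH:8][c:7](Cc2ccccc2F)[cH:1]1.[N:5]#[N:3]`. Reading the two sides against each other, C4-C1 and C8-C7 are the new bonds, C4-N3 and N5-C8 break, and N3 and N5 leave as dinitrogen, `N#N`. The new ring in `NC(=O)[c:4]1[cH:1][c:7](Cc2ccccc2F)[cH:8]cn1` is a pyridine, with the carboxamide group on C4 and the fluorobenzyl group on C7.

As drawn, from left to right, this step is a Diels-Alder reaction of a triazine or pyridazine with an alkyne in which dinitrogen leaves in the same kinetic step.

From the saddle point the path followed at this level leads down to the aromatic ring and dinitrogen and passes the bicyclic adduct's geometry without stopping at a minimum.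

One convention for everything that comes: the level is B3LYP-D3(BJ)/def2-SVP in the gas phase, the energies are given in electronic energy and a barrier is counted from the complex of the two partners, unless something else is named. Bond orders are Wiberg bond orders in the IAO basis. The path runs in two stages through a single transition state, with no minimum between them.

How high is the saddle point that the reacting pair has to cross? The calculation finds a 25.5 kcal/mol barrier at B3LYP-D3(BJ)/def2-SVP in the gas phase, in electronic energy, above the complex of the two partners. Beside it stands a 26.3 kcal/mol barrier at ωB97M-V/def2-TZVP//B3LYP-D3(BJ)/def2-SVP in the gas phase, in electronic energy, above the complex of the two partners.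

Where does the transition state lie? 17% of the stretch of the path in which the bonds change lies before the transition state. The four forming and breaking bonds have made 21% of their change in bond order at the transition state, on average: by that measure (under 40% early, over 60% late) it is early; where it lies on the way, in per cent of the stretch, is another measure. How do C4-C1 and C8-C7 compare there? At the transition state, C4-C1 and C8-C7 are about equally far along.

C4 and C8 are the atoms to watch: C4-C1 and C4-N3 meet at C4, C8-C7 and N5-C8 at C8. At these atoms, the point at 25% of the stretch of the path in which the bonds change has an electronic energy at B3LYP-D3(BJ)/def2-SVP in the gas phase of 19.7 kcal/mol above the complex of the two partners, with 1.93 Å for C4-C1 (bond order 0.61), 2.02 Å for C8-C7 (0.56), 1.43 Å for C4-N3 (1.07), 1.41 Å for N5-C8 (1.14).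

Do the two new bonds change together or one after the other? Along the path C4-C1 and C8-C7 change together. C4-C1 is half changed at 29% of the stretch of the path in which the bonds change, and C8-C7 is half changed at 31% of that stretch.

And how do the two bonds that break stand against C4-C1? Along the path C4-C1 changes before C4-N3, and along the path C4-C1 changes before N5-C8. C4-N3 is half changed at 64% of the stretch of the path in which the bonds change, and N5-C8 is half changed at 67% of that stretch.

On to C4-N3 and N5-C8: the point at 75% of the stretch of the path in which the bonds change has an electronic energy at B3LYP-D3(BJ)/def2-SVP in the gas phase of 27.6 kcal/mol below the complex of the two partners, with 1.46 Å for C4-C1 (bond order 1.13), 1.47 Å for C8-C7 (1.11), 1.88 Å for C4-N3 (0.46), 1.80 Å for N5-C8 (0.54). The point at 75% of that stretch is not the path's end: its energy stands 71.9 kcal/mol above the minimum at the product end of the path. The calculation gives a reaction energy of -99.5 kcal/mol at B3LYP-D3(BJ)/def2-SVP in the gas phase, in electronic energy, between the minima at the two ends of the path.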